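In `C[C@@:7]1(c2ccncc2)[CH:6]=[CH:4][C:1]1=O>>C/[C:7](c1ccncc1)=[CH:6]\[CH:4]=[C:1]=O` the bond that has to be broken is C1-C7; C1-C4 and C6-C7 each rise to a double bond, and C4-C6 drops to a single bond. As drawn, from left to right, this step is an electrocyclic ring opening of a cyclobutenone to a vinylketene. The reactant `C[C@@:7]1(c2ccncc2)[CH:6]=[CH:4][C:1]1=O` has a four-membered ring of C1, C4, C6 and C7. C1 is the carbonyl carbon of the ring, bonded to oxygen, to C4 and to C7. C4 and C6 each carry one hydrogen and are joined by the ring's double bond. C7 is the saturated ring carbon and is drawn as a stereocentre: beside its ring bonds to C1 and C6, it bears a methyl group and a pyridine ring, attached through the ring carbon opposite the nitrogen. What is new in the product `C/[C:7](=[CH:6]\[CH:4]=[C:1]=O)c1ccncc1` is an open chain with a ketene end: C1 is now bonded to C4 and oxygen alone, and C7, no longer a stereocentre, is an alkene carbon that keeps the methyl group and the pyridine ring. Electronic energies in the gas phase, barriers from the minimum at the reactant end of the path; both levels on geometries from B3LYP-D3(BJ)/def2-SVP. The barrier of this step: 25.3 kcal/mol at M06-2X/def2-TZVP; 26.9 kcal/mol at ωB97M-V/def2-TZVP; the move, +1.6 kcal/mol. The median move among 127 steps of its class computed alike is +1.0 kcal/mol; eight of ten moves range from +0.6 kcal/mol to +1.5 kcal/mol: this step lies over the upper end of that span. For a next step computed alike expect the barrier at ωB97M-V/def2-TZVP within 0.5 kcal/mol of its barrier at M06-2X/def2-TZVP plus the class's median: the sum lay that near in eight of ten or more of the steps counted. This step's own barriers, 25.3 kcal/mol at M06-2X/def2-TZVP and 26.9 kcal/mol at ωB97M-V/def2-TZVP, differ by 1.6 kcal/mol; with the median added the sum reads 26.3 kcal/mol and misses by 0.6 kcal/mol: outside the allowance. This step belongs to the 127 steps counted.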